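Take the step as drawn, `C[C:4](=[O:6])[N:2](C)[Si:7](C)(C)c1ccoc1>>C/[C:4]([O:6][Si:7](C)(C)c1ccoc1)=[N:2]\C`, and start with what you can read off at the reacting atoms: N2 carries a methyl group, C4 carries a methyl group, and Si7 carries two methyl groups and a furan ring, bonded through a ring carbon that has no bond to the ring oxygen.

As drawn, from left to right, this step is a 1,3-shift of a silyl group from nitrogen to oxygen.

What is the molecule on the left? It is an amide: C4 is the carbonyl carbon, with a double bond to O6 and a single bond to N2, and N2 has three neighbours, namely C4, its methyl group and Si7. What stands on the right? An imidate, and an isomer of the amide, as you find when you count the atoms on each side. There, N2 has two neighbours, C4 and its methyl group, and O6 has two, C4 and Si7. Which bonds are new, and which are gone? Si7-O6 is the new bond, and Si7-N2 is lost. Si7 passes from N2 to O6. Between the atoms of the amide group, N2-C4 rises to a double bond, and C4-O6 drops to a single bond.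

Both levels are run on one set of geometries, from B3LYP-D3(BJ)/def2-SVP; all energies are electronic energies in the gas phase; by reaction energy is meant the difference between the reactant and the product, each at its lowest located minimum. From B3LYP-D3(BJ)/def2-SVP to B3LYP-D3(BJ)/def2-TZVP this step's reaction energy goes from 4.6 kcal/mol to 2.9 kcal/mol: the reaction energy shifts by -1.7 kcal/mol. Within the class, over 198 counted steps, shifts run from -2.3 kcal/mol to -1.5 kcal/mol in eight cases of ten, with a median of -1.7 kcal/mol; this step, one of those counted, lies inside that span. For a further step of this class, its reaction energy at B3LYP-D3(BJ)/def2-SVP less 1.7 kcal/mol stands for the one at B3LYP-D3(BJ)/def2-TZVP, give or take 0.6 kcal/mol (how far the span above reaches from its median); it is the shift's spread that the margin measures: how near either level comes to the true value is another matter. Worked on this step, 4.6 kcal/mol less 1.7 kcal/mol makes 2.9 kcal/mol: the value at B3LYP-D3(BJ)/def2-TZVP, to the tenth.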